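Which bonds are made and which are given up in the step `C1CC[C:7](=[CH2:3])[C:2](=[CH2:1])C1.O=C[CH:6]=[CH2:9]>>O=C[C@H:6]1[CH2:3][C:7]2=[C:2](CCCC2)[CH2:1][CH2:9]1`, and what reaction energy does it have?

As drawn, from left to right, this step is a Diels-Alder reaction.

Two bonds have to be made: C1-C9 and C3-C6. Against them, three double bonds are given up: C1-C2, C7-C3 and C9-C6 each drops to a single bond, while C2-C7 rises to a double bond.

The left side holds two molecules. The diene `[CH2:1]=[C:2]1CCCC[C:7]1=[CH2:3]` is a six-membered carbon ring in which the adjacent ring atoms C2 and C7 each carry an exocyclic methylene group, C1 on C2 and C3 on C7. These two methylene carbons are the ends of the diene; each of them bears two hydrogens, and C2 and C7 bear none. The dienophile `[CH2:9]=[CH:6]C=O` is an aldehyde with the carbon-carbon double bond C9-C6 next to its carbonyl: the formyl group and one hydrogen stand on C6, and C9 is a methylene end.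

The right side holds one molecule, `O=C[C@@H:6]1[CH2:9][CH2:1][C:2]2=[C:7](CCCC2)[CH2:3]1`. In it C1, C2, C7, C3, C6 and C9 make up a new six-membered ring, which shares C2-C7 with the ring that came from the diene. The formyl group stands on the ring atom C6, drawn as a stereocentre.

For both reaction energies the reactant side's energy is taken off the product side's: a difference between the separate, relaxed molecules of the two sides; throughout this class two molecules become one; everything here is at B3LYP-D3(BJ)/def2-SVP in the gas phase, the geometries and harmonic frequencies too; each species counts as an ideal gas at 1 atm, 298.15 K. For this step the calculation gives a reaction energy of -49.0 kcal/mol in electronic energy and of -31.3 kcal/mol in free energy: its correction is +17.7 kcal/mol. By itself the entropy term is +13.9 kcal/mol: of two molecules' translation and rotation only one molecule's is left in the product; the remaining +3.8 kcal/mol of the correction comes from zero-point energy and thermal enthalpy. Leaving the class aside and counting all 22,021 computed steps in which two molecules become one, none larger than 28 non-hydrogen atoms, the corrections centre on a median of +18.1 kcal/mol, with four in five between +16.1 kcal/mol and +19.7 kcal/mol; a step of an unknown class can go by this: add 18.1 kcal/mol to its electronic reaction energy, give or take 2.0 kcal/mol. That margin comes from the classes counted, most of them cycloadditions, and does not hold for every class: many steps that join two molecules add only about 15 kcal/mol. In this class by itself 4,078 steps are counted: a median correction of +18.9 kcal/mol, with four in five from +17.3 kcal/mol to +19.7 kcal/mol; this step lies inside that range. The reaction energy in free energy of a further step of this class is estimated by its electronic reaction energy plus 18.9 kcal/mol, the margin being 1.6 kcal/mol (how far that range reaches from its median); it is the correction's spread that the margin measures: how accurate the reaction energy is at this level is another matter. On this step, by the count of molecules alone, -49.0 kcal/mol plus 18.1 kcal/mol gives -30.9 kcal/mol, 0.4 kcal/mol from the computed -31.3 kcal/mol: inside the count's margin of 2.0 kcal/mol. By the class's median, -49.0 kcal/mol plus 18.9 kcal/mol, the estimate for this step is -30.1 kcal/mol: a gap of 1.2 kcal/mol to the computed -31.3 kcal/mol, inside the class's margin of 1.6 kcal/mol; of the two the rule by the count of molecules lands nearer.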